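`COC[C@H:6]([CH:9]=[CH2:7])[O:5][CH-:2][c:3]1ccccc1`

Let us look at the board before we reach for any energy. C2 carries the negative charge and one hydrogen, and it is bonded to O5 and to a phenyl ring through C3. O5 links it to C6, and C6 carries a methoxymethyl group, one hydrogen and a vinyl group made of C9 and the methylene end C7. The anion thus stands on carbon, one oxygen away from an allylic carbon-oxygen bond. Written out, the step is `COC[C@H:6]([CH:9]=[CH2:7])[O:5][CH-:2][c:3]1ccccc1>>COC/[CH:6]=[CH:9]/[CH2:7][C@H:2]([O-:5])[c:3]1ccccc1`. As drawn, from left to right, this step is a [2,3]-Wittig rearrangement.

Reading the two sides against each other, we see that C7-C2 forms and C6-O5 breaks. C9-C6 rises to a double bond and C7-C9 drops to a single bond. The negative charge stands on C2 on the left and on O5 on the right.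

What height should we write down for this climb, with only the structures in front of us? The forecaster reasoned that the phenyl ring would delocalise the starting carbanion. It expected this to raise the barrier somewhat. The forecaster assumed that a free anion with no counterion on the oxygen would reach the cyclic geometry easily. It expected such a shift to be fast. The forecaster reasoned that the reaction energy would hang on trading a carbon-oxygen single bond for a carbon-carbon single bond and on moving the charge from a benzylic carbon to an oxygen. It thought that an alkoxide would be far more stable than a benzyl-type carbanion. It concluded that the step should run strongly downhill.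

Before any energy appears on the board, we agree that unless something else is named, an energy here is an electronic energy at ωB97M-V/def2-TZVP on geometries from B3LYP-D3(BJ)/def2-SVP in the gas phase, and a barrier is counted from the reactant at its lowest located minimum. For the saddle point the calculation gives a barrier of 7.5 kcal/mol in electronic energy above the reactant at its lowest located minimum at ωB97M-V/def2-TZVP//B3LYP-D3(BJ)/def2-SVP in the gas phase. On the height of this climb, the blind forecast of 14.0 kcal/mol for the barrier in electronic energy above the reactant at its lowest located minimum at ωB97M-V/def2-TZVP//B3LYP-D3(BJ)/def2-SVP in the gas phase came out 6.5 kcal/mol too high.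

Now we keep the saddle point and change the kind of energy. Zero-point energy enters first, giving a barrier of 6.7 kcal/mol in electronic energy with zero-point energy above the reactant at its lowest located minimum at ωB97M-V/def2-TZVP//B3LYP-D3(BJ)/def2-SVP in the gas phase. Enthalpy comes next, with a barrier of 6.5 kcal/mol in enthalpy above the reactant at its lowest located minimum at ωB97M-V/def2-TZVP//B3LYP-D3(BJ)/def2-SVP in the gas phase. Free energy in the harmonic treatment stands at a barrier of 7.2 kcal/mol in free energy (harmonic, 1 atm) above the reactant at its lowest located minimum at ωB97M-V/def2-TZVP//B3LYP-D3(BJ)/def2-SVP in the gas phase. The other standard state brings a barrier of 7.2 kcal/mol in free energy (harmonic, 1 M) above the reactant at its lowest located minimum at ωB97M-V/def2-TZVP//B3LYP-D3(BJ)/def2-SVP in the gas phase.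

The treatment after Grimme places each vibration's entropy between that of a harmonic oscillator and that of a free rotor, closer to the rotor the softer the vibration, and keeps zero-point energy and enthalpy harmonic. That treatment yields a barrier of 7.0 kcal/mol in free energy (low modes after Grimme, 1 atm) above the reactant at its lowest located minimum at ωB97M-V/def2-TZVP//B3LYP-D3(BJ)/def2-SVP in the gas phase. At the other standard state we write a barrier of 7.0 kcal/mol in free energy (low modes after Grimme, 1 M) above the reactant at its lowest located minimum at ωB97M-V/def2-TZVP//B3LYP-D3(BJ)/def2-SVP in the gas phase.

Now we follow the path to its end. The path closes with a reaction energy in electronic energy between the minima at the two ends of the path at ωB97M-V/def2-TZVP//B3LYP-D3(BJ)/def2-SVP in the gas phase that comes to -26.2 kcal/mol. The calculation also holds a reaction energy in electronic energy between the minima at the two ends of the path at B3LYP-D3(BJ)/def2-SVP in the gas phase that comes to -22.3 kcal/mol. Taken apart, the two sides show a reaction energy in electronic energy between the separate, relaxed molecules of the two sides at ωB97M-V/def2-TZVP//B3LYP-D3(BJ)/def2-SVP in the gas phase that comes to -28.2 kcal/mol. The blind forecast of -42.0 kcal/mol for the reaction energy in electronic energy between the separate, relaxed molecules of the two sides at ωB97M-V/def2-TZVP//B3LYP-D3(BJ)/def2-SVP in the gas phase came out 13.8 kcal/mol too low.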